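`C[c:3]1[n:5][n:9][cH:2][n:1][n:7]1.CO[C:10]#[C:6]C>>CO[C:10]1=[C:6](C)[C@@H:2]2[N:9]=[N:5][C@@:3]1(C)[N:7]=[N:1]2`

`C[c:3]1[n:5][n:9][cH:2][n:1][n:7]1.CC[C:10]#[C:6]C>>CC[C:10]1=[C:6](C)[C@H:2]2[N:9]=[N:5][C@:3]1(C)[N:7]=[N:1]2`

The two reactions drawn here belong to one class: read from left to right, each is a Diels-Alder reaction of an azine with an alkyne.

One group on one atom separates the two drawings: C10 of the alkyne carries a methoxy group in the methoxy member and an ethyl group in the ethyl member. The alkyne's other carbon, C6, carries a methyl group in both members. The partner in both is the same methyl tetrazine, a six-membered ring running C3, N5, N9, C2, N1, N7, with a methyl group on C3 and a hydrogen on C2. In each member two bonds form, C3-C10 and C2-C6, and as drawn no bond breaks. The changed group therefore stands directly on a reacting atom, C10, which gains a bond. Among the bonds already present, C10-C6 drops to a double bond; C3-N5, C3-N7, N1-C2 and N9-C2 drop to single bonds; and N5-N9 and N7-N1 rise to double bonds. Each product is a bridged bicycle with C2 and C3 as bridgeheads, linked by three two-atom bridges: N5-N9, N7-N1 and C6-C10. Every substituent stays on its atom.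

Gaps of 1.0 kcal/mol or less are left uncalled; every barrier below is computed at B3LYP-D3(BJ)/def2-SVP in the gas phase; no structure is optimised anew for the other kind of energy: geometries and harmonic frequencies are those of B3LYP-D3(BJ)/def2-SVP; the zero of both barriers is the separated molecules; a free energy here means 298.15 K and an ideal gas at 1 atm for every molecule; at the saddle point the two molecules move as one: of two molecules' translation and rotation only one molecule's is left, and the free energy counts that loss where the electronic energy does not. For the methoxy member the barrier in electronic energy is 13.1 kcal/mol, for the ethyl member it is 15.0 kcal/mol; between the two lies a gap of 1.9 kcal/mol, the methoxy member being the lower. The barriers in free energy are 29.5 kcal/mol for the methoxy member and 31.6 kcal/mol for the ethyl member, a gap of 2.1 kcal/mol with the methoxy member as the lower. The change from electronic energy to free energy moves the methoxy member's barrier by +16.4 kcal/mol and the ethyl member's by +16.6 kcal/mol; taken as the ethyl member's barrier less the methoxy member's, the gap is +1.9 kcal/mol in electronic energy and +2.1 kcal/mol in free energy, a move of 0.2 kcal/mol. Over 100 counted pairs, made of 84 reactions of this class, a barrier's move has a median size of 13.5 kcal/mol, a gap's move one of 1.2 kcal/mol, and eight of ten gaps move by no more than 1.8 kcal/mol; the order that is called in electronic energy, in 46 pairs, stands in free energy in 28, is turned round in 1 and is too close to call in 17; the class's count takes in this pair too. Turning to a further pair of the class, the estimate of the gap in free energy is the gap in electronic energy, to within 1.8 kcal/mol in eight cases of ten; the barriers themselves move at least twice as far: 13.5 kcal/mol in the median against 1.2 kcal/mol; these numbers leave aside how near the harmonic treatment comes to the truth. Worked on this pair: a move of 0.2 kcal/mol, within the allowance of 1.8 kcal/mol; the pair's order holds: the methoxy member has the lower barrier in electronic energy and in free energy.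

How often such an estimate holds was counted on some computed cases of the class; for further cases it may hold less often.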